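Which bonds change in the step `F[C:3][F:7].COC(=O)O[C:6]#[C:4]C(F)(F)F>>COC(=O)O[C:6]1=[C:4](C(F)(F)F)[C@:3]1(F)[F:7]`, how high is its barrier, and what margin belongs on a further step of its class?

As drawn, from left to right, this step is an addition of a singlet carbene to an alkyne (a cyclopropene forms).

The bonds to be made are C3-C6 and C3-C4, and no bond is drawn to break. The left-hand molecule is difluorocarbene: C3 carries two fluorine atoms, one of them labelled F7, has no other neighbour and is drawn without a charge. Its partner is an alkyne whose triple bond joins C6 and C4. C6 carries an oxygen atom, and that oxygen belongs to a methyl carbonate group, in which a carbonyl carbon holds a doubly bonded oxygen and a methoxy oxygen. C4 carries a trifluoromethyl group. Neither alkyne carbon bears hydrogen. C3 is the single atom at which both new bonds meet, and each alkyne carbon receives one of them. The product holds a new ring of three carbon atoms, C3, C4 and C6, with a double bond between C6 and C4. In it C3 bears its two fluorine atoms beside its two ring bonds, C6 bears the carbonate oxygen, and C4 bears the trifluoromethyl group.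

B3LYP-D3(BJ)/def2-SVP for energies, geometries and harmonic frequencies alike, ideal gases at 298.15 K and 1 atm each; in this class two molecules meet at the saddle point, and barriers count from the separated molecules. From electronic to Gibbs free energy a barrier adds three changes: zero-point energy, thermal enthalpy, and entropy times minus the temperature. A correction of +12.3 kcal/mol leads from this step's barrier of 2.7 kcal/mol in electronic energy to 15.0 kcal/mol in free energy. Taken alone the entropy term amounts to +12.0 kcal/mol; joining two freely moving molecules into one unit at the saddle point trades translation and rotation for vibration. 94 steps of the class are counted: their median correction is +11.8 kcal/mol, and four of five run from +10.5 kcal/mol to +12.6 kcal/mol; this step's correction lies inside that range. An estimate for a further step of the class: its electronic barrier and 11.8 kcal/mol on top, give or take 1.3 kcal/mol; at least four counted steps in five bear that out. This step's own sum, 14.5 kcal/mol, misses the computed 15.0 kcal/mol by 0.5 kcal/mol: inside the margin.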